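The reactant `C[N:6]1[O:2][NH:9][CH2:7][CH2:3]1` is a saturated ring of five atoms. The nitrogen N6 carries a methyl group and is bonded to the oxygen O2 on one side and to the methylene carbon C3 on the other. O2 is bonded in turn to N9, which bears one hydrogen, and N9 to the second methylene carbon C7, which closes the ring back to C3. The products are `C[N:6]=[CH2:3]` and `[O-:2][NH+:9]=[CH2:7]`. Reading one side against the other, C3-C7 breaks and N6-O2 breaks, and the ring falls apart into a fragment of two ring atoms and a fragment of three. C3-N6 rises to a double bond in the methyl-bearing fragment. C7-N9 rises to a double bond in the other fragment, where the drawing places a positive formal charge on N9 and a negative one on O2. At the saddle point the reacting atoms form a ring of five atoms.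

The drawn structures leave open what the step costs and how the answer depends on the level chosen. How high is the barrier at the level of the geometry? How does the number change when the same stationary points are evaluated at the other levels? A convention is needed to begin with: the level is B3LYP-D3(BJ)/def2-SVP in the gas phase and the energies are given in electronic energy, unless something else is named; a barrier is counted from the minimum at the reactant end of the path. For the cleavage of the ring the optimisation yields an 18.2 kcal/mol barrier in electronic energy above the minimum at the reactant end of the path at B3LYP-D3(BJ)/def2-SVP in the gas phase. Across the path it comes with a -10.1 kcal/mol reaction energy in electronic energy between the minima at the two ends of the path at B3LYP-D3(BJ)/def2-SVP in the gas phase.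

The nearest relative by name is the same method with the dispersion term left out. This single point has an 18.7 kcal/mol barrier in electronic energy above the minimum at the reactant end of the path at B3LYP/def2-SVP//B3LYP-D3(BJ)/def2-SVP in the gas phase. As to the correction itself, at B3LYP-D3(BJ)/def2-SVP, in electronic energy, the D3(BJ) dispersion term moves the barrier, counted from the minimum at the reactant end of the path, by 0.5 kcal/mol, which counts as about the same. The accompanying value across the path is a -11.7 kcal/mol reaction energy in electronic energy between the minima at the two ends of the path at B3LYP/def2-SVP//B3LYP-D3(BJ)/def2-SVP in the gas phase.

Next in the series comes a single point that returns a 28.4 kcal/mol barrier in electronic energy above the minimum at the reactant end of the path at M06-2X/def2-TZVP//B3LYP-D3(BJ)/def2-SVP in the gas phase. In terms of the shift, set against B3LYP-D3(BJ)/def2-SVP, M06-2X/def2-TZVP//B3LYP-D3(BJ)/def2-SVP raises the barrier, counted from the minimum at the reactant end of the path, by 10.1 kcal/mol, both in electronic energy in the gas phase. Alongside it stands a -2.6 kcal/mol reaction energy in electronic energy between the minima at the two ends of the path at M06-2X/def2-TZVP//B3LYP-D3(BJ)/def2-SVP in the gas phase.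

The remaining single point in the series has a 28.4 kcal/mol barrier in electronic energy above the minimum at the reactant end of the path at ωB97M-V/def2-TZVP//B3LYP-D3(BJ)/def2-SVP in the gas phase. It is paired with a -2.0 kcal/mol reaction energy in electronic energy between the minima at the two ends of the path at ωB97M-V/def2-TZVP//B3LYP-D3(BJ)/def2-SVP in the gas phase. For this last comparison, set against B3LYP-D3(BJ)/def2-SVP, ωB97M-V/def2-TZVP//B3LYP-D3(BJ)/def2-SVP raises the barrier, counted from the minimum at the reactant end of the path, by 10.2 kcal/mol, both in electronic energy in the gas phase.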